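`[H]/N=[C:5](/C)[C:4](=O)[NH:1]O`

Let us write the bonds on the board. C5-H1 forms. N1-H1 breaks. C4-C5 breaks. N1-C4, drawn single in the starting material, rises to a double bond in one of the fragments.

The starting material is `[H]/N=[C:5](/C)[C:4](=O)[NH:1]O`. C5 is the imine carbon; it carries a methyl group and is joined to the carbonyl carbon C4. C4 is joined to N1, and N1 bears a hydroxyl group and the hydrogen H1. What comes out is `[H]/N=[CH:5]/C`, where the former H1 now stands on C5, and `O=[C:4]=[N:1]O`, where C4 is doubly bonded on both sides.

We trace the reacting atoms round: N1, C4, C5, H1. N1 is bonded to C4, C4 to C5, and H1 goes from N1 to C5, so at the transition state these atoms form a ring of four.

That leaves us with questions for the board. How many stages does the path have? Where on it does the transition state lie? How do the changes in C4-C5 and C5-H1 stand relative to each other there? And how high is the climb?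

Two conventions, so that we all read the numbers alike. For what follows, energies are given in electronic energy at B3LYP-D3(BJ)/def2-SVP in the gas phase, unless something else is named, and a barrier is counted from the minimum at the reactant end of the path. Also, the bond orders are of Wiberg's kind, in the IAO basis.

We begin at the reactant end and look at the four atoms of the ring: how long is the distance from H1 to C5, and how do the two bonds that are to go stand? In the calculation, at 3% of the stretch of the path in which the bonds change the electronic energy at B3LYP-D3(BJ)/def2-SVP in the gas phase is 20.8 kcal/mol above the minimum at the reactant end of the path, with C5-H1 at 2.21 Å (bond order 0.01), N1-H1 at 1.04 Å (0.86), C4-C5 at 1.71 Å (0.81).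

Now we walk on toward the top. The thing to watch is H1 between its two partners, N1 and C5, and, beside it, the carbon-carbon link that holds the two fragments. On the location of the top, the transition state lies at 40% of the stretch of the path in which the bonds change. Looking at the same three bonds there, we find that at 40% of the stretch of the path in which the bonds change the electronic energy at B3LYP-D3(BJ)/def2-SVP in the gas phase is 76.2 kcal/mol above the minimum at the reactant end of the path, with C5-H1 at 1.33 Å (bond order 0.43), N1-H1 at 1.45 Å (0.29), C4-C5 at 1.84 Å (0.49).

How far through the whole change is that? Judged by how far the bond changes have come, the transition state is central. And for the pair of bonds at C5, at the transition state, C4-C5 and C5-H1 are about equally far along.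

Each changing bond also has its own midpoint on the path, and we write the three of them side by side on the board. N1-H1 reaches half of its change at 34% of the stretch of the path in which the bonds change. C5-H1 reaches half of its change at 41% of that stretch, and C4-C5 reaches half of its change at 41% of that stretch.

On the question of stages, the path has a single stage.

Now the height. The path's own top corresponds to a barrier in electronic energy above the minimum at the reactant end of the path at B3LYP-D3(BJ)/def2-SVP in the gas phase that comes to 76.2 kcal/mol. A single-point energy on the same geometries yields a barrier in electronic energy above the minimum at the reactant end of the path at ωB97M-V/def2-TZVP//B3LYP-D3(BJ)/def2-SVP in the gas phase that comes to 80.1 kcal/mol.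

What remains is the far end of the stretch. There we look at whether H1 has settled on C5, what is left between H1 and N1, and how far apart C4 and C5 stand. The computed path shows that at 100% of the stretch of the path in which the bonds change the electronic energy at B3LYP-D3(BJ)/def2-SVP in the gas phase is 48.8 kcal/mol above the minimum at the reactant end of the path, with C5-H1 at 1.09 Å (bond order 0.87), N1-H1 at 1.93 Å (0.02), C4-C5 at 2.35 Å (0.06).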